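Question: how high is the barrier of the cycloaddition `C[C:7](C)=[N+:5]=[N-:9].C/[CH:4]=[CH:1]/[N+](=O)[O-]>>C[C:7]1(C)[N:5]=[N:9][C@@H:1]([N+](=O)[O-])[C@@H:4]1C`, and on what does the quoted number depend?

In `C[C:7](C)=[N+:5]=[N-:9]` the carbon C7 bears two methyl groups and is joined through N5 to the terminal nitrogen N9, which is drawn with the negative formal charge. In `C/[CH:4]=[CH:1]/[N+](=O)[O-]` C1 carries the nitro group and C4 a methyl group. C7-C4 forms and N9-C1 forms, and the reacting atoms make a ring of five atoms at the transition state. The product `C[C@H]1[C@H]([N+](=O)[O-])N=NC1(C)C` keeps a nitrogen-nitrogen double bond inside its ring.

The forecaster reasoned that C7 is the nucleophilic end of the diazo compound. It thought that the nitro group makes C4 the electrophilic carbon of the alkene. This pairing was expected to bring the barrier below that of an alkene without such a group. The forecaster judged that the methyl groups on C7 and C4 would work against this. For the reaction energy, the forecaster argued that two pi bonds are traded for two sigma bonds, and that the diazo compound should be a high-energy species. It expected the substituents around the new ring to take away some of the gain.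

First the convention: energies are given in electronic energy at ωB97M-V/def2-TZVP//B3LYP-D3(BJ)/def2-SVP in the gas phase, unless something else is named, and a barrier is counted from the separated molecules. For the saddle point the calculation gives a barrier in electronic energy above the separated molecules at ωB97M-V/def2-TZVP//B3LYP-D3(BJ)/def2-SVP in the gas phase that comes to 6.0 kcal/mol. The blind forecast of 9.0 kcal/mol for the barrier in electronic energy above the separated molecules at ωB97M-V/def2-TZVP//B3LYP-D3(BJ)/def2-SVP in the gas phase was 3.0 kcal/mol too high. The two sides of the equation are separated by a reaction energy in electronic energy between the separate, relaxed molecules of the two sides at ωB97M-V/def2-TZVP//B3LYP-D3(BJ)/def2-SVP in the gas phase that comes to -38.7 kcal/mol. On this second quantity, the blind forecast of -38.0 kcal/mol for the reaction energy in electronic energy between the separate, relaxed molecules of the two sides at ωB97M-V/def2-TZVP//B3LYP-D3(BJ)/def2-SVP in the gas phase was 0.7 kcal/mol too high, which counts as a hit.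

Now the starting point of the count. The two partners form a complex, and from it the same saddle point has a barrier in electronic energy above the complex of the two partners at ωB97M-V/def2-TZVP//B3LYP-D3(BJ)/def2-SVP in the gas phase that comes to 11.2 kcal/mol. At the level of the geometry, counted from the complex of the two partners the barrier in electronic energy at B3LYP-D3(BJ)/def2-SVP in the gas phase is 7.5 kcal/mol higher than counted from the separated molecules. The depth of the complex is no sharp number here: in a double-zeta basis close partners borrow each other's basis functions, and that lowers both the complex and the transition state by a few kcal/mol against the separated molecules.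

Finally the level of theory, on unchanged geometries: the barrier in electronic energy above the separated molecules in the gas phase, always with the saddle point and the minima on both sides as optimised at B3LYP-D3(BJ)/def2-SVP, comes to 2.6 kcal/mol at B3LYP-D3(BJ)/def2-SVP, 4.1 kcal/mol at PBE0-D3(BJ)/def2-TZVP, 5.4 kcal/mol at ωB97X-D/6-311+G(d,p) and 6.0 kcal/mol at ωB97M-V/def2-TZVP. Against the geometry's own level, in electronic energy in the gas phase, the change from B3LYP-D3(BJ)/def2-SVP to PBE0-D3(BJ)/def2-TZVP//B3LYP-D3(BJ)/def2-SVP raises the barrier, counted from the separated molecules, by 1.5 kcal/mol. Likewise, in electronic energy in the gas phase, the change from B3LYP-D3(BJ)/def2-SVP to ωB97X-D/6-311+G(d,p)//B3LYP-D3(BJ)/def2-SVP raises the barrier, counted from the separated molecules, by 2.8 kcal/mol.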